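`CC(C)[C:9]#[N+:2][N-:3][C:8](C)=[O:4]`

Which bonds have to be made and broken among C9, N2, N3, C8 and O4 in `CC(C)[C:9]#[N+:2][N-:3][C:8](C)=[O:4]>>CC(C)[c:9]1[o:4][c:8](C)[n:3][n:2]1`? As drawn, from left to right, this step is a ring closure of an N-acyl nitrile imine to a 1,3,4-oxadiazole.

What is each molecule? On the left stands an open chain. C9 is triple-bonded to N2, which carries the formal positive charge. N2 is bonded to N3, which carries the formal negative charge. N3 is bonded to the acyl carbon C8, and C8 is double-bonded to O4. On the right stands a neutral five-membered ring of C9, N2, N3, C8 and O4, with no formal charges.

Which bonds change? C9-O4 is the one new bond, and it closes the ring. No bond is lost outright. C8-O4 drops to a single bond, N3-C8 rises to a double bond, and C9-N2, triple on the left, is double in the ring.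

What sits at the reacting atoms? C9 bears an isopropyl group, and C8 bears a methyl group.

The comparison is of electronic energies in the gas phase; reaction energies are differences between the reactant and the product, each at its lowest located minimum; the geometries come from B3LYP-D3(BJ)/def2-SVP and stay the same at both levels. From B3LYP/def2-SVP to B3LYP-D3(BJ)/def2-SVP this step's reaction energy goes from -32.3 kcal/mol to -33.2 kcal/mol; that is a shift of -0.9 kcal/mol. In this class, with 134 steps counted, the median shift is -0.9 kcal/mol, with eight of ten between -1.0 kcal/mol and -0.5 kcal/mol; this step, one of those counted, lies inside that span. For a further step of this class, the reaction energy at B3LYP-D3(BJ)/def2-SVP is estimated as the one at B3LYP/def2-SVP less 0.9 kcal/mol, with a margin of 0.4 kcal/mol, that span's farthest reach from its median; the margin tells how well the one level can stand in for the other in this class, not how accurate either is. Worked on this step, -32.3 kcal/mol less 0.9 kcal/mol makes -33.2 kcal/mol: the value at B3LYP-D3(BJ)/def2-SVP, to the tenth. B3LYP-D3(BJ)/def2-SVP puts this step's reaction energy too high: on the same geometries ωB97M-V/def2-TZVP gives -40.9 kcal/mol.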